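`FC(F)(F)[C:3]([CH:6]=[CH2:7])=[CH2:1].C1CC1[CH:2]=[O:5]>>FC(F)(F)[C:3]1=[CH:6][CH2:7][C@@H:2](C2CC2)[O:5][CH2:1]1`

`C[C:3]([CH:6]=[CH2:7])=[CH2:1].C1CC1[CH:2]=[O:5]>>C[C:3]1=[CH:6][CH2:7][C@@H:2](C2CC2)[O:5][CH2:1]1`

The two reactions shown share their class: either one, taken from left to right as drawn, is a hetero-Diels-Alder reaction of a diene with a heterodienophile.

The trifluoromethyl member and the methyl member share their aldehyde, `[O:5]=[CH:2]C1CC1`, which has a cyclopropyl ring on C2 and a double bond between C2 and O5. Beside the aldehyde, the left-hand side of each reaction holds a diene: a chain of four carbons, C1, C3, C6 and C7, with double bonds C3-C1 and C7-C6 joined by the single bond C6-C3. The right-hand side of each reaction holds one molecule, a ring of six atoms running C3, C6, C7, C2, O5, C1. Two bonds are new there: C7-C2 forms between a diene end and the aldehyde carbon, and C1-O5 forms between the other diene end and the aldehyde oxygen. C2-O5, C3-C1 and C7-C6 each drop to a single bond, and C6-C3 rises to a double bond. The one group changed from member to member is the substituent on C3: a trifluoromethyl group in the trifluoromethyl member, a methyl group in the methyl member. On the left-hand side it sits on an inner diene carbon. On the right-hand side it sits on the same atom, now a ring carbon double-bonded to C6. On both sides, then, it stands directly on an atom whose bonds change.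

Either member's reaction energy is a difference between the separate, relaxed molecules of the two sides: right-hand side less left-hand side; a difference of 1.0 kcal/mol or less is too close to call; above that, the lower reaction energy is the more negative or less positive one; the same structures, optimised at B3LYP-D3(BJ)/def2-SVP, are used for both kinds of energy, and the harmonic frequencies come from that level; what is compared throughout is the reaction energy at B3LYP-D3(BJ)/def2-SVP in the gas phase; the zero-point-corrected energy of a molecule is its electronic energy together with what its harmonic vibrations hold at absolute zero.

For the reaction energy in electronic energy the calculation returns -25.9 kcal/mol for the trifluoromethyl member and -23.6 kcal/mol for the methyl member; the two differ by 2.3 kcal/mol, with the trifluoromethyl member the lower.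

Taken in the zero-point-corrected energy, the reaction energy is -21.0 kcal/mol in the trifluoromethyl member's case and -18.8 kcal/mol in the methyl member's; the trifluoromethyl member's reaction energy is the lower of the two, by 2.2 kcal/mol.

Subtracting the trifluoromethyl member's reaction energy from the methyl member's gives the energy of a formal exchange: the methyl member's reaction forwards, the trifluoromethyl member's backwards.

The step from electronic energy to the zero-point-corrected energy changes the reaction energy of the trifluoromethyl member by +4.9 kcal/mol and that of the methyl member by +4.8 kcal/mol; the difference reads +2.3 kcal/mol in electronic energy and +2.2 kcal/mol in the zero-point-corrected energy and so changes by 0.1 kcal/mol.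

For 479 pairs from 470 reactions of the class, signs aside, the median is 5.2 kcal/mol for a reaction energy's shift and 0.2 kcal/mol for a difference's change, and 0.4 kcal/mol bounds the change in eight pairs out of ten; a lower member can be named in electronic energy in 337 pairs: in the zero-point-corrected energy the same member is lower in 329, the other in none, and the call is too close in 8; that count includes this pair.

On a further pair from this class, the difference in electronic energy is kept as the estimate in the zero-point-corrected energy, with 0.4 kcal/mol either way covering eight cases out of ten; the ranking is kept in 329 of 337 ranked pairs; the 0.2 kcal/mol of a difference compares with 5.2 kcal/mol for a reaction energy on its own: at least double; what is measured is the change of the kind of energy, not the error of the harmonic treatment.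

This pair's own difference changes by 0.1 kcal/mol between the two settings, within the rule's 0.4 kcal/mol; the ranking is the same both times: the trifluoromethyl member lies lower in electronic energy and in the zero-point-corrected energy.

How often such an estimate holds was counted on some computed cases of the class; for further cases it may hold less often.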